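Which groups sit on and next to the reacting atoms? The step as drawn is `CC(=O)c1cc[c:4]([N:7]=[N+:8]=[N-:6])[n:5]c1>>CC(=O)c1cc[c:4]2[n:7][n:8][n:6][n:5]2c1`. The six-membered ring of the reactant is a pyridine ring, and N5 is its nitrogen. C4 is the ring carbon directly bonded to N5, and it carries the azide group through N7. The other ring neighbour of C4 is a carbon bearing one hydrogen. An acetyl group stands on the same ring, on the carbon separated from N5 by one ring carbon.

The step drawn here, read from left to right, is an azide-tetrazole ring closure.

How is the azide group built? It is a chain of three nitrogens. N7 is bonded to C4, N8 stands in the middle with a formal positive charge, and N6 is the end atom with a formal negative charge. N8 is drawn with a double bond to each of its two neighbours. N5, for its part, has two ring neighbours and no substituent.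

Which bonds change? The end of the chain reaches the ring nitrogen: N5-N6 forms, and it is the one new bond of the step. No bond breaks. C4-N7, a single bond as drawn in the reactant, gains double-bond character. N8 and N6 remain bonded to each other.

What is new in the product? It has a five-membered ring of four nitrogens and one carbon, fused to the six-membered ring along a shared edge. N5 now bears three ring bonds, and the drawing carries no formal charges.

Counted from the reactant at its lowest located minimum: electronic energies, gas phase, geometries from B3LYP-D3(BJ)/def2-SVP throughout. 20.7 kcal/mol at B3LYP-D3(BJ)/def2-SVP, 20.6 kcal/mol at B3LYP-D3(BJ)/def2-TZVP: this step's barrier moves by -0.1 kcal/mol between the two. Its class, 355 steps computed alike, has a median of -0.1 kcal/mol for that change, with eight of ten from -0.5 kcal/mol to +0.7 kcal/mol: this step lies inside that span. A small median move, -0.1 kcal/mol: on a next step of this class computed alike allow for 0.8 kcal/mol around the barrier at B3LYP-D3(BJ)/def2-SVP with the median added: so near the sum came to the barrier at B3LYP-D3(BJ)/def2-TZVP in eight of ten or more of these steps. Held against this step: the sum, 20.6 kcal/mol, lies 0.0 kcal/mol from the barrier at B3LYP-D3(BJ)/def2-TZVP, 20.6 kcal/mol: inside the allowance.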